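`C[C:8]#[N+:3][S-:6].C[C:1](C)=[CH:5]CC#N>>C[C:8]1=[N:3][S:6][C@H:5](CC#N)[C:1]1(C)C`

`C[C:8]#[N+:3][S-:6].C[C:1](C)=[CH:5]c1ccoc1>>C[C:8]1=[N:3][S:6][C@H:5](c2ccoc2)[C:1]1(C)C`

As drawn, from left to right, either reaction is a 1,3-dipolar cycloaddition of a nitrile sulfide to an alkene.

In the cyanomethyl member and the 3-furyl member alike, the dipole is the same nitrile sulfide: a chain of C8, N3 and S6, with a methyl group on C8, a formal positive charge on N3 and a formal negative charge on S6. The alkene partners also share one end: C1 carries two methyl groups, and its double bond runs to C5, which carries one hydrogen. Two bonds form, C8-C1 and S6-C5, and no bond breaks as drawn. C1-C5 drops to a single bond, and C8-N3, drawn triple in the nitrile sulfide, is drawn double in the product. Each product is a neutral five-membered ring of C8, N3, S6, C5 and C1, with a methyl group on C8 and two methyl groups on C1. The one group that is changed stands on C5. In the cyanomethyl member it is a methylene carrying a cyano group. In the 3-furyl member it is a furan ring, bonded to C5 through a ring carbon that is not adjacent to the ring oxygen. In both members this group sits directly on an atom of the new S6-C5 bond, and that atom is bonded to C1.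

Each structure is optimised at B3LYP-D3(BJ)/def2-SVP, and the harmonic frequencies are computed on it at the same level; the level and the medium stay the same throughout: B3LYP-D3(BJ)/def2-SVP, in the gas phase; at 1.0 kcal/mol or less a gap counts as too close to call; the two barriers have the same kind of zero: the separated molecules; a zero-point-corrected energy holds the electronic energy and the zero-point energy of the harmonic vibrations. The cyanomethyl member's barrier stands at 7.2 kcal/mol and the 3-furyl member's at 9.2 kcal/mol in electronic energy, a gap of 2.0 kcal/mol with the cyanomethyl member as the lower. In the zero-point-corrected energy, the cyanomethyl member has a barrier of 8.5 kcal/mol and the 3-furyl member one of 10.1 kcal/mol; the cyanomethyl member's is the lower by 1.6 kcal/mol. From electronic energy to the zero-point-corrected energy the cyanomethyl member's barrier moves by +1.3 kcal/mol and the 3-furyl member's by +0.9 kcal/mol; the 3-furyl member's barrier less the cyanomethyl member's makes a gap of +2.0 kcal/mol before the change and of +1.6 kcal/mol after, a move of 0.4 kcal/mol. Over 522 counted pairs, made of 364 reactions of this class, a single barrier moves by a median of 1.1 kcal/mol, the gap of a pair by a median of 0.1 kcal/mol, signs left aside; eight of ten gaps stay within 0.3 kcal/mol; 284 of the pairs have a gap that is called in electronic energy: in the zero-point-corrected energy the order is kept in 270 of these, turned round in none and too close to call in 14; this pair is one of those counted. When a further pair of the class is taken up, what the gap is in electronic energy serves as the estimate in the zero-point-corrected energy, and eight of ten stay within 0.3 kcal/mol of that; the barriers themselves move at least twice as far: 1.1 kcal/mol in the median against 0.1 kcal/mol; these numbers are on the change of the kind of energy alone, not on how true the harmonic treatment is. Worked on this pair: a move of 0.4 kcal/mol, beyond the allowance of 0.3 kcal/mol; the cyanomethyl member has the lower barrier in electronic energy and in the zero-point-corrected energy alike: the order holds.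

How often such an estimate holds was counted on some computed cases of the class; for further cases it may hold less often.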